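All four paths set out from the same two molecules, `CC/[CH:2]=[N+:3](/C)[O-:9]` and `CO/[CH:5]=[CH:7]/C#N`. In the former, C2 is doubly bonded to N3, with a formal positive charge on N3 and a formal negative charge on O9; in the latter, a double bond joins C5, which bears the methoxy group, to C7, which bears the cyano group. Two new bonds form on every path, one at C2 and one at O9. C2-N3 drops to a single bond, and so does C5-C7. Each product as drawn holds a five-membered ring of three carbons, one nitrogen and one oxygen.

The fork lies in how the atoms pair up. One pairing is drawn in `CC/[CH:2]=[N+:3](/C)[O-:9].CO/[CH:5]=[CH:7]/C#N>>CC[C@H:2]1[N:3](C)[O:9][C@@H:7](C#N)[C@@H:5]1OC`: C2-C5 and O9-C7 form, and the cyano-bearing carbon ends up at oxygen. The other is drawn in `CC/[CH:2]=[N+:3](/C)[O-:9].CO/[CH:5]=[CH:7]/C#N>>CC[C@H:2]1[N:3](C)[O:9][C@@H:5](OC)[C@@H:7]1C#N`: C2-C7 and O9-C5 form, and the cyano-bearing carbon ends up at carbon. Each pairing comes in an exo and an endo form, named by the cyano group. The exo cyano-bearing carbon at oxygen path ends in `CC[C@@H]1[C@@H](OC)[C@H](C#N)ON1C`, the endo cyano-bearing carbon at oxygen path in `CC[C@@H]1[C@H](OC)[C@@H](C#N)ON1C`, the endo cyano-bearing carbon at carbon path in `CC[C@@H]1[C@@H](C#N)[C@H](OC)ON1C` and the exo cyano-bearing carbon at carbon path in `CC[C@@H]1[C@H](C#N)[C@@H](OC)ON1C`. How far have the new bonds come at each transition state? How high is each barrier? And what goes with the barrier across the four?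

Charges are IAO charges and bond orders are Wiberg bond orders in the IAO basis, at B3LYP-D3(BJ)/def2-SVP. Starting with the exo form of the oxygen pairing, at the transition state of the exo cyano-bearing carbon at oxygen path, O9-C7 is less advanced than C2-C5, and on average the two forming bonds stand at 42% of their change in bond order at the transition state of the exo cyano-bearing carbon at oxygen path. This structure shows a synchronicity of 0.76 at the transition state of the exo cyano-bearing carbon at oxygen path, and the transition state of the exo cyano-bearing carbon at oxygen path is central. In the endo form, C2-C5 is further along than O9-C7 at the transition state of the endo cyano-bearing carbon at oxygen path, and on average the two forming bonds stand at 45% of their change in bond order at the transition state of the endo cyano-bearing carbon at oxygen path. Here the optimised structure has a synchronicity of 0.79 at the transition state of the endo cyano-bearing carbon at oxygen path, and the transition state of the endo cyano-bearing carbon at oxygen path is central.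

Turning to the carbon pairing, O9-C5 and C2-C7 are about equally far along at the transition state of the endo cyano-bearing carbon at carbon path, and on average the two forming bonds stand at 39% of their change in bond order at the transition state of the endo cyano-bearing carbon at carbon path. That structure comes with a synchronicity of 0.99 at the transition state of the endo cyano-bearing carbon at carbon path, and the transition state of the endo cyano-bearing carbon at carbon path is early. Its exo counterpart gives a matching account in its own numbers: O9-C5 and C2-C7 are about equally far along at the transition state of the exo cyano-bearing carbon at carbon path, and on average the two forming bonds stand at 40% of their change in bond order at the transition state of the exo cyano-bearing carbon at carbon path. It shows a synchronicity of 0.94 at the transition state of the exo cyano-bearing carbon at carbon path, and the transition state of the exo cyano-bearing carbon at carbon path is early.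

Heights come next, and here the level is ωB97M-V/def2-TZVP//B3LYP-D3(BJ)/def2-SVP in the gas phase, energies are told in electronic energy and a barrier is measured from the separated molecules, save where something else is named. For the four transition states, the calculation gives, in rising order of the barrier in electronic energy above the separated molecules at ωB97M-V/def2-TZVP//B3LYP-D3(BJ)/def2-SVP in the gas phase: the endo cyano-bearing carbon at carbon path, 8.6 kcal/mol; the exo cyano-bearing carbon at carbon path, 11.1 kcal/mol; the exo cyano-bearing carbon at oxygen path, 18.4 kcal/mol; the endo cyano-bearing carbon at oxygen path, 22.8 kcal/mol. For endo against exo with the cyano-bearing carbon at carbon, the endo cyano-bearing carbon at carbon path is favoured over the exo cyano-bearing carbon at carbon path, of the paths computed. In the calculation, the barrier in electronic energy above the separated molecules at ωB97M-V/def2-TZVP//B3LYP-D3(BJ)/def2-SVP in the gas phase of the endo cyano-bearing carbon at carbon path lies 2.5 kcal/mol below that of the exo cyano-bearing carbon at carbon path. Across the two pairings, the barrier in electronic energy above the separated molecules at ωB97M-V/def2-TZVP//B3LYP-D3(BJ)/def2-SVP in the gas phase of the exo cyano-bearing carbon at oxygen path lies 9.8 kcal/mol above that of the endo cyano-bearing carbon at carbon path.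

Which charge does C2 carry at each transition state? In rising order of the charge on C2 at the transition state: the exo cyano-bearing carbon at oxygen path, -0.04 e, and the endo cyano-bearing carbon at oxygen path, -0.03 e, about the same; the endo cyano-bearing carbon at carbon path, 0.01 e, and the exo cyano-bearing carbon at carbon path, 0.01 e, about the same. Does the charge on C2 go along with the barrier here? Among the four paths, in every pair that differs in both, the lower barrier in electronic energy above the separated molecules at ωB97M-V/def2-TZVP//B3LYP-D3(BJ)/def2-SVP in the gas phase goes with the more positive charge on C2 at the transition state; in two further pairs the barrier differs though that charge does not. Next comes O9. In rising order of the charge on O9 at the transition state: the endo cyano-bearing carbon at carbon path, -0.47 e, and the exo cyano-bearing carbon at carbon path, -0.45 e, about the same; the exo cyano-bearing carbon at oxygen path, -0.40 e, and the endo cyano-bearing carbon at oxygen path, -0.38 e, about the same. Does the charge on O9 go along with the barrier here? Among the four paths, in every pair that differs in both, the lower barrier in electronic energy above the separated molecules at ωB97M-V/def2-TZVP//B3LYP-D3(BJ)/def2-SVP in the gas phase goes with the more negative charge on O9 at the transition state; in two further pairs the barrier differs though that charge does not. Now the reaction energies. In rising order of the reaction energy in electronic energy between the separate, relaxed molecules of the two sides at ωB97M-V/def2-TZVP//B3LYP-D3(BJ)/def2-SVP in the gas phase: the exo cyano-bearing carbon at carbon path, -32.8 kcal/mol, and the endo cyano-bearing carbon at carbon path, -32.3 kcal/mol, about the same; the exo cyano-bearing carbon at oxygen path, -22.8 kcal/mol, and the endo cyano-bearing carbon at oxygen path, -22.0 kcal/mol, about the same. Does the reaction energy go along with the barrier here? Among the four paths, in every pair that differs in both, the lower barrier in electronic energy above the separated molecules at ωB97M-V/def2-TZVP//B3LYP-D3(BJ)/def2-SVP in the gas phase goes with the lower reaction energy between the separate, relaxed molecules of the two sides; in two further pairs the barrier differs though the reaction energy does not.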